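Look at `C[Se@:7](=[O:4])[C:3](C)(C)[CH2:6]Cc1ccco1>>C[Se:7][OH:4].C[C:3](C)=[CH:6]Cc1ccco1` and name what has to change: H6-O4 has to form, while H6-C6 and C3-Se7 have to break. As drawn, from left to right, this step is a selenoxide syn elimination.

What do you have on the left? One molecule, with Se7 drawn as a stereocentre. Se7 carries a methyl group, C3, and O4 through a double bond. What sits on C3? Two methyl groups and C6. And on C6? You find H6, one further hydrogen, and a methylene group that leads to a furan ring, joined at the ring carbon next to the ring oxygen.

Where does H6 go? It passes from C6 to O4, and Se7 leaves C3. What do you get on the right? You get two molecules. One is `C[Se]O`, where selenium bears a methyl group and a hydroxy group. The selenium-oxygen bond, double on the left, is drawn single there. The other is the alkene `C[C:3](C)=[CH:6]Cc1ccco1`. In it, C6-C3 rises to a double bond.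

The level is B3LYP-D3(BJ)/def2-SVP throughout, and the kind of energy is electronic; a solvent model enters by single points alone, on the geometries optimised in the gas phase; each barrier stands above the reactant at its lowest located minimum. This step has a barrier of 18.0 kcal/mol in the gas phase and one of 20.0 kcal/mol in a conductor-like polarizable continuum model of acetonitrile: a change of +2.0 kcal/mol. Among the steps counted for the class, 134 in all, a median shift of +2.1 kcal/mol is found, and a span of +0.8 kcal/mol to +3.0 kcal/mol for eight of ten; this step is one of the counted; it lies within that span. If a further step of this class is in question, the barrier in the conductor-like model of acetonitrile is estimated as the one in the gas phase plus 2.1 kcal/mol, in most cases within 1.3 kcal/mol (so far does the span reach from its median); the margin takes up the spread of the shift: how near a continuum model comes to a real solvent is another matter; more than half of the median shift is margin here (1.3 kcal/mol of 2.1 kcal/mol): the direction carries to a further step, the size much less so. This step's barrier by the rule is 18.0 kcal/mol plus 2.1 kcal/mol, which is 20.1 kcal/mol; the calculation in the conductor-like model of acetonitrile gives 20.0 kcal/mol, so that 0.1 kcal/mol lies between the two, inside the margin; without the 2.1 kcal/mol of the rule the gap is 2.0 kcal/mol.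

How often such an estimate holds was counted on some computed cases of the class; for further cases it may hold less often.

On the same geometries the more reliable ωB97M-V/def2-TZVP gives this step a gas-phase barrier of 25.4 kcal/mol.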